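`CC(C)(c1cccc(Cl)c1)[C:3]#[CH:6].C[S:2][OH:7]>>CC(C)(c1cccc(Cl)c1)[C:3](=[CH2:6])[S@@:2](C)=[O:7]`

`CC(C)(Br)[C:3]#[CH:6].C[S:2][OH:7]>>CC(C)(Br)[C:3](=[CH2:6])[S@@:2](C)=[O:7]`

As drawn, from left to right, either reaction is a syn addition of a sulfenic acid to an alkyne over five centres, giving the vinyl sulfoxide.

Same in both: the sulfur partner is methanesulfenic acid, a methyl group on S2, then O7, then H7 at the end of the chain. The other partner is a terminal alkyne in each case, with C3 triple-bonded to C6 and C6 carrying its own hydrogen. The bond changes are identical for the 3-chlorophenyl member and the bromo member, so I note them once. C6-H7 forms. C3-S2 forms. O7-H7 breaks. C6-C3 drops to a double bond. S2 keeps its methyl group and stays attached to O7, which ends up as the sulfoxide oxygen; S2-O7 rises to a double bond.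

Now the one difference. C3 is attached to a carbon with no label, and this carbon carries two methyl groups plus the group that varies. It takes part in no bond change itself, but it is next door to C3, a reacting atom. In the 3-chlorophenyl member the varied group is a benzene ring joined through one ring carbon, with the chlorine meta to that junction, so the chlorine sits out on the ring, away from the reacting atoms. In the bromo member the varied group is a single bromine atom, directly on the unlabelled carbon.

Products: in each, C6 is now a methylene end with two hydrogens, and C3 holds S2 and the unlabelled carbon, whose substituents are untouched.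

The zero of both barriers is the separated molecules; at 1.0 kcal/mol or less a gap counts as too close to call; all barriers here are electronic energies in the gas phase; both levels are asked on one set of geometries, optimised at B3LYP-D3(BJ)/def2-SVP.

The 3-chlorophenyl member's barrier stands at 3.2 kcal/mol and the bromo member's at 4.2 kcal/mol at B3LYP-D3(BJ)/def2-SVP; the gap, 1.0 kcal/mol, is too close to call.

At ωB97M-V/def2-TZVP the calculation gives 9.5 kcal/mol for the 3-chlorophenyl member and 10.6 kcal/mol for the bromo member; between the two lies a gap of 1.1 kcal/mol, the 3-chlorophenyl member being the lower.

Going from B3LYP-D3(BJ)/def2-SVP to ωB97M-V/def2-TZVP, the barrier of the 3-chlorophenyl member moves by +6.3 kcal/mol, that of the bromo member by +6.4 kcal/mol; taken as the bromo member's barrier less the 3-chlorophenyl member's, the gap is +1.0 kcal/mol at B3LYP-D3(BJ)/def2-SVP and +1.1 kcal/mol at ωB97M-V/def2-TZVP, a move of 0.1 kcal/mol.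

For the 212 pairs counted in this class, which 169 reactions make up, barriers move by 6.2 kcal/mol in the median, gaps by 0.3 kcal/mol, each taken without its sign; in eight of ten pairs the gap moves by 0.6 kcal/mol at most; among the 99 pairs with a called gap at B3LYP-D3(BJ)/def2-SVP the order is the same at ωB97M-V/def2-TZVP for 91, the other way round for none and too close to call for 8; the count holds this pair too.

When a further pair of the class is taken up, the gap at B3LYP-D3(BJ)/def2-SVP carries over to ωB97M-V/def2-TZVP as it is, within 0.6 kcal/mol in eight cases of ten; a barrier by itself moves by 6.2 kcal/mol in the median, at least twice as far as a gap (0.3 kcal/mol); these numbers are on the change of level alone, not on how true either level is.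

This pair's own move of the gap, 0.1 kcal/mol, lies within the 0.6 kcal/mol of eight in ten; the order of the two is too close to call at B3LYP-D3(BJ)/def2-SVP and called at ωB97M-V/def2-TZVP, with the 3-chlorophenyl member the lower.

How often such an estimate holds was counted on some computed cases of the class; for further cases it may hold less often.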